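How high is the barrier of this step, and how does the figure depend on the kind of energy, the level and the medium?

On one side stands `CC[CH:7]=[N+:3]=[N-:4]`: C7 carries an ethyl group and is bonded to N3, and N3 is bonded to the terminal N4. On the other side stands `C[C:8]#[C:5]CC#N`: C8 carries a methyl group and C5 a cyanomethyl group. The drawn product is `CC[C@H:7]1[N:3]=[N:4][C:5](CC#N)=[C:8]1C`, where the two new bonds C7-C8 and N4-C5 close a five-membered ring.

As drawn, from left to right, this step is a 1,3-dipolar cycloaddition of a diazo compound to an alkyne.

The forecaster reasoned that the two alkyne carbons must bend out of line at a cost in energy. The forecaster reasoned that the cyano group would act on C5 only inductively across the methylene. It concluded that the step would be fairly slow. The forecaster reasoned that two sigma bonds would replace pi bonds of the triple bond and the diazo group, and it expected a strongly exothermic step.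

The level is ωB97M-V/def2-TZVP//B3LYP-D3(BJ)/def2-SVP in the gas phase, the energies are given in electronic energy and a barrier is counted from the separated molecules, unless something else is named. The calculation finds a barrier of 14.4 kcal/mol in electronic energy above the separated molecules at ωB97M-V/def2-TZVP//B3LYP-D3(BJ)/def2-SVP in the gas phase. The blind forecast of 22.0 kcal/mol for the barrier in electronic energy above the separated molecules at ωB97M-V/def2-TZVP//B3LYP-D3(BJ)/def2-SVP in the gas phase lies 7.6 kcal/mol over the calculated value.

Now the kinds of energy, one after the other. Zero-point energy comes in with a barrier of 15.6 kcal/mol in electronic energy with zero-point energy above the separated molecules at ωB97M-V/def2-TZVP//B3LYP-D3(BJ)/def2-SVP in the gas phase. Enthalpy comes next, with a barrier of 15.0 kcal/mol in enthalpy above the separated molecules at ωB97M-V/def2-TZVP//B3LYP-D3(BJ)/def2-SVP in the gas phase. The step then stands at a barrier of 29.1 kcal/mol in free energy (harmonic, 1 atm) above the separated molecules at ωB97M-V/def2-TZVP//B3LYP-D3(BJ)/def2-SVP in the gas phase. A change of standard state leads to a barrier of 27.2 kcal/mol in free energy (harmonic, 1 M) above the separated molecules at ωB97M-V/def2-TZVP//B3LYP-D3(BJ)/def2-SVP in the gas phase.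

The treatment of low modes after Grimme gives each vibration an entropy between that of a harmonic oscillator and that of a free rotor, closer to the rotor the softer the vibration, while zero-point energy and enthalpy stay harmonic. That treatment yields a barrier of 29.1 kcal/mol in free energy (low modes after Grimme, 1 atm) above the separated molecules at ωB97M-V/def2-TZVP//B3LYP-D3(BJ)/def2-SVP in the gas phase. Its counterpart for the other standard state is a barrier of 27.2 kcal/mol in free energy (low modes after Grimme, 1 M) above the separated molecules at ωB97M-V/def2-TZVP//B3LYP-D3(BJ)/def2-SVP in the gas phase.

The same geometries can also be taken through other levels. Level after level on the same structures (the saddle point and the minima on both sides, from B3LYP-D3(BJ)/def2-SVP), the barrier in electronic energy above the separated molecules in the gas phase reads 11.2 kcal/mol at B3LYP-D3(BJ)/def2-SVP, 13.3 kcal/mol at B3LYP-D3(BJ)/def2-TZVP, 12.9 kcal/mol at M06-2X/6-31G(d), 14.2 kcal/mol at ωB97X-D/def2-SVP and 14.4 kcal/mol at ωB97M-V/def2-TZVP. Taken one at a time, going from B3LYP-D3(BJ)/def2-SVP to B3LYP-D3(BJ)/def2-TZVP//B3LYP-D3(BJ)/def2-SVP, in electronic energy in the gas phase, raises the barrier, counted from the separated molecules, by 2.1 kcal/mol. Likewise, going from B3LYP-D3(BJ)/def2-SVP to M06-2X/6-31G(d)//B3LYP-D3(BJ)/def2-SVP, in electronic energy in the gas phase, raises the barrier, counted from the separated molecules, by 1.7 kcal/mol. In the same way, going from B3LYP-D3(BJ)/def2-SVP to ωB97X-D/def2-SVP//B3LYP-D3(BJ)/def2-SVP, in electronic energy in the gas phase, raises the barrier, counted from the separated molecules, by 3.0 kcal/mol.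

Continuum solvent models come last. With the first of them, going from the gas phase to a conductor-like polarizable continuum model of acetonitrile at B3LYP-D3(BJ)/def2-SVP, in electronic energy, raises the barrier, counted from the separated molecules, by 1.4 kcal/mol. Next, going from the gas phase to the SMD (solvation model based on density) continuum model of acetonitrile at B3LYP-D3(BJ)/def2-SVP, in electronic energy, raises the barrier, counted from the separated molecules, by 1.4 kcal/mol. Finally, going from the gas phase to a conductor-like polarizable continuum model of toluene at B3LYP-D3(BJ)/def2-SVP, in electronic energy, moves the barrier, counted from the separated molecules, by 0.8 kcal/mol: the two values count as about the same.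

The step closes with a reaction energy of -52.2 kcal/mol in electronic energy between the minima at the two ends of the path at B3LYP-D3(BJ)/def2-SVP in the gas phase. The same minima give a reaction energy of -56.3 kcal/mol in electronic energy between the minima at the two ends of the path at ωB97M-V/def2-TZVP//B3LYP-D3(BJ)/def2-SVP in the gas phase. The two sides also show a reaction energy of -60.6 kcal/mol in electronic energy between the separate, relaxed molecules of the two sides at ωB97M-V/def2-TZVP//B3LYP-D3(BJ)/def2-SVP in the gas phase. The blind forecast of -42.0 kcal/mol for the reaction energy in electronic energy between the separate, relaxed molecules of the two sides at ωB97M-V/def2-TZVP//B3LYP-D3(BJ)/def2-SVP in the gas phase lies 18.6 kcal/mol over the calculated value.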